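Notes to self on this cycloaddition, starting from what is drawn. The diene `CN(C)/[CH:1]=[CH:6]/[CH:4]=[CH2:7]` carries a dimethylamino group on C1; the chain runs C1, C6, C4, C7, and C7 is an unsubstituted methylene end. The partner `O=C[CH:2]=[CH2:3]` has the aldehyde group on C2, while C3 is its methylene end. The product is `CN(C)[C@@H:1]1[CH:6]=[CH:4][CH2:7][C@@H:2](C=O)[CH2:3]1`.

Bookkeeping from the drawings: C7-C2 forms and C1-C3 forms, so the carbon bearing the amino group ends up joined to the plain methylene carbon of the alkene, and the carbon bearing the aldehyde is joined to the diene's free end. C7-C4 drops to a single bond, C6-C1 drops to a single bond, C2-C3 drops to a single bond, and C4-C6 rises to a double bond. The product is a cyclohexene with the two substituents on ring carbons that are separated by C3.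

At the saddle point the reacting atoms form a ring of six atoms; the approach is exo and the diene is s-cis.

Questions to keep open. How high is the barrier at the geometry's own level? What does the same set of optimised structures give when only the basis set is exchanged, and what when a different functional comes in with that second basis set?

Convention for everything below: the level is B3LYP-D3(BJ)/def2-SVP in the gas phase and the energies are given in electronic energy, unless something else is named; a barrier is counted from the separated molecules.

For the climb to this saddle point, with the saddle point and the minima on both sides kept as optimised at B3LYP-D3(BJ)/def2-SVP, the barrier in electronic energy above the separated molecules in the gas phase comes to 12.6 kcal/mol at B3LYP-D3(BJ)/def2-SVP, 11.9 kcal/mol at B3LYP-D3(BJ)/6-31G(d) and 13.5 kcal/mol at M06-2X/6-31G(d). The overall energy change at the geometry's own level is a -34.3 kcal/mol reaction energy in electronic energy between the separate, relaxed molecules of the two sides at B3LYP-D3(BJ)/def2-SVP in the gas phase.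

Now the single points, basis set exchange taken as the opening case. Here, in electronic energy in the gas phase, the change from B3LYP-D3(BJ)/def2-SVP to B3LYP-D3(BJ)/6-31G(d)//B3LYP-D3(BJ)/def2-SVP moves the barrier, counted from the separated molecules, by 0.7 kcal/mol, which counts as about the same. Across the whole step the single points yield a -35.3 kcal/mol reaction energy in electronic energy between the separate, relaxed molecules of the two sides at B3LYP-D3(BJ)/6-31G(d)//B3LYP-D3(BJ)/def2-SVP in the gas phase.

Then the remaining single-point level. Here, in electronic energy in the gas phase, the change from B3LYP-D3(BJ)/def2-SVP to M06-2X/6-31G(d)//B3LYP-D3(BJ)/def2-SVP moves the barrier, counted from the separated molecules, by 0.9 kcal/mol, which counts as about the same. For the two sides of the step I note a -42.5 kcal/mol reaction energy in electronic energy between the separate, relaxed molecules of the two sides at M06-2X/6-31G(d)//B3LYP-D3(BJ)/def2-SVP in the gas phase.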